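A: How high is the barrier to turning one ring system against the other in this molecule?

B: Begin with the drawing: `C[O:4][c:9]1ccc(F)[cH:5][c:3]1-[c:10]1[c:1]2c(nc[c:6]1[F:7])[nH]c([cH:2]2)C1=CCN(CC1)[C@H]1CC[C@@H](C(=O)O)CC1`.

A: One side is a benzene ring with a methoxy group and a fluorine, linked through C3. The other side is a pyridine ring fused to a pyrrole ring, linked through C10. The pyrrole carbon beside the ring nitrogen carries a tetrahydropyridine ring, and the nitrogen of that ring holds a cyclohexane ring bearing a carboxylic acid. No bond forms or breaks, and start and end carry one drawing.

B: The calculation followed the turn about C3-C10 from start to end. The source of both geometries and energies is OrbMol v2, which is a neural network potential.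

A: What kind of motion is this?

B: What happens here is a biaryl-type turn through the plane.

A: Which groups flank the bond?

B: Next to the axis, C6 bears a fluorine, C1 belongs to a fused ring, C9 bears a methoxy group and C5 bears a hydrogen.

A: The drawing leaves the passage open. Which edges meet on the way through?

B: In the flat form C9 lines up with C1, and C5 with C6.

A: How far do the rings turn along the path?

B: The twist of one ring against the other goes from about 55° in the starting form to 1° at the top of the barrier and to about 55° in the final form. At the top of the barrier the torsion angle C9-C3-C10-C6 comes to 180°.

A: What happens to the linking bond and the angle beside it?

B: C3-C10 is 1.48 Å in the starting form, 1.52 Å at the top of the barrier and 1.48 Å in the final form. The angle C9-C3-C10 reads 126° at the top of the barrier, against 121° in the starting form and 121° in the final form.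

A: And which atoms meet along each edge?

B: At the top of the barrier, where C9 meets C1, O4···H2 is down to 1.98 Å. On the edge where C5 faces C6, the closest contact at the top of the barrier is H5···F7 at 1.84 Å.

A: Back to my first question. What does the energy come to?

B: Barriers count from the first minimum, in gas-phase electronic energy. The turn carries a barrier of 16.6 kcal/mol. The path was traced from a single starting conformer.

A: How do the final form and the starting form compare?

B: The end minus the start comes to 0.0 kcal/mol, and the two count as level.

A: What stands behind these energies?

B: The potential imitates ωB97M-V/def2-TZVPD.

A: Which passage does all of this cover?

B: Only this passage was computed, not the one that brings C9 past C6.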